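`FC(F)(F)O/[CH:4]=[CH:6]\[CH2:5][N:9]=[N+:8]=[N-:7]`

Study notes on one allylic azide step. Reading the drawn structures: C4 carries the trifluoromethoxy group through its oxygen and is joined by a double bond to C6. C5 is a methylene next to C6, and it holds the azide chain through N9, with N8 in the middle and N7 at the free end. C4 and C5 are therefore the two ends of the three-carbon unit, and C6 is the carbon between them. The step as drawn is `FC(F)(F)O/[CH:4]=[CH:6]\[CH2:5][N:9]=[N+:8]=[N-:7]>>FC(F)(F)O[C@H:4]([N:7]=[N+:8]=[N-:9])[CH:6]=[CH2:5]`.

As drawn, from left to right, this step is a [3,3]-sigmatropic shift of an allylic azide (Winstein rearrangement).

On the right-hand side the azide chain is attached to C4 through N7, and N9 is now the free end. N8 stays bonded to N7 and N9 on both sides. C4 still carries the trifluoromethoxy group, and C5 and C6 now form a vinyl group. C4 is drawn as a stereocentre there, with its hydrogen, its oxygen, N7 and C6 around it. So N7-C4 forms and N9-C5 breaks. C6-C4 drops to a single bond and C5-C6 rises to a double bond.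

For the energies, unless something else is named, barriers are counted from the minimum at the reactant end of the path and given in electronic energy, in the gas phase, at B3LYP-D3(BJ)/def2-SVP. For the bonds, the charges are IAO charges and the bond orders are of Wiberg's kind, in the IAO basis.

The two bonds to watch along the path are N7-C4 and N9-C5. In the calculation, 2% into the stretch of the path in which the bonds change, the electronic energy at B3LYP-D3(BJ)/def2-SVP in the gas phase stands at 10.5 kcal/mol above the minimum at the reactant end of the path; N7-C4 is 2.64 Å long (bond order 0.04), N9-C5 is 1.55 Å long (0.87).

Do N7-C4 and N9-C5 change together, or one after the other? Along the path N9-C5 changes before N7-C4. N9-C5 reaches half of its change at 37% of the stretch of the path in which the bonds change, and N7-C4 reaches half of its change at 62% of that stretch.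

Where does the transition state lie on that stretch? The transition state is reached at 48% of that stretch. And judged by the bond orders, is it early, central or late? Early or late is judged here by the bond orders: on average the two forming and breaking bonds have come 48% of their way at the transition state (early under 40%, late over 60%), which makes it central; the place on the way, in per cent of the stretch, is a second measure. Which of N9-C5 and N7-C4 has come further at that point? At the transition state, N9-C5 is further along than N7-C4.

How high does the energy stand at the transition state? The calculation gives a 26.3 kcal/mol barrier at B3LYP-D3(BJ)/def2-SVP in the gas phase, in electronic energy, above the minimum at the reactant end of the path. Beside it stands a 29.0 kcal/mol barrier at ωB97M-V/def2-TZVP//B3LYP-D3(BJ)/def2-SVP in the gas phase, in electronic energy, above the minimum at the reactant end of the path.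

Now back to N7-C4 and N9-C5. In the computed path, 49% into the stretch of the path in which the bonds change, the electronic energy at B3LYP-D3(BJ)/def2-SVP in the gas phase stands at 26.2 kcal/mol above the minimum at the reactant end of the path; N7-C4 is 2.13 Å long (bond order 0.33), N9-C5 is 2.16 Å long (0.33).

From the point at 49% of that stretch the energy has 26.6 kcal/mol yet to fall to the minimum at the product end of the path. Next comes a reaction energy of -0.4 kcal/mol at B3LYP-D3(BJ)/def2-SVP in the gas phase, in electronic energy, between the minima at the two ends of the path.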